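Student: Looking at `C[C:5](C#N)=[N+:7]=[N-:2].COC[CH:6]=[S:3]>>COC[C@H:6]1[N:2]=[N:7][C@@:5](C)(C#N)[S:3]1`, how far, and which way, is the barrier corrected, and what margin do I keep on a further step of this class?

Tutor: Two bonds have to be made, C5-S3 and N2-C6. The step drawn here, read from left to right, is a 1,3-dipolar cycloaddition of a diazo compound to a thiocarbonyl group. Take the two molecules one at a time. In the diazo compound, C5 carries a methyl group and a cyano group and is double-bonded to N7, the central nitrogen, which has the formal positive charge. N2 is the terminal nitrogen and has the formal negative charge. The other molecule is a thioaldehyde: C6 carries a methoxymethyl group and one hydrogen and is double-bonded to S3. C5-N7 drops to a single bond, and S3-C6 drops to a single bond. The product is a five-membered ring of S3, C5, N7, N2 and C6, and it has no formal charges. C5, with its methyl and cyano groups, and C6, with its hydrogen and methoxymethyl group, are now stereocentres, and S3 bridges the two.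

In the steps of this class two molecules meet at the saddle point; either barrier is a height above the separated molecules; energies, harmonic frequencies and geometries are from B3LYP-D3(BJ)/def2-SVP, gas phase. A barrier with zero-point energy is the electronic barrier plus the change in the energy that vibrations retain at absolute zero. This step's barrier goes from 2.5 kcal/mol in electronic energy to 3.5 kcal/mol with zero-point energy: by +1.0 kcal/mol. +1.4 kcal/mol is the median correction over 47 of the class's steps, and +1.0 kcal/mol to +1.9 kcal/mol holds four in five of them; the step told here lies at the lower end of that range. Adding 1.4 kcal/mol to the electronic barrier of each of these steps gave the one with zero-point energy to within 0.5 kcal/mol in at least four cases in five: the margin to keep. 2.5 kcal/mol plus 1.4 kcal/mol makes 3.9 kcal/mol; computed: 3.5 kcal/mol; the gap, 0.4 kcal/mol, lies inside the margin.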